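The question asks how high the barrier of this step is and which number the word barrier stands for. In `O=[N+]([O-])c1ccc([S@:3](=O)[O:1][CH2:5][C:4]#[CH:8])cc1>>O=[N+]([O-])c1ccc([S@@:3](=O)([CH:8]=[C:4]=[CH2:5])=[O:1])cc1`, S3 carries the para-nitrophenyl ring, a terminal oxygen and O1. O1 links S3 to the methylene carbon C5. C5 is bonded to C4, and C4 is joined by a triple bond to the terminal carbon C8.

As drawn, from left to right, this step is a [2,3] rearrangement of a propargyl sulfinate to an allenyl sulfone.

C8-S3 forms and C5-O1 breaks in the same step. C4-C5 gains double-bond character, C4-C8 drops from a triple to a double bond and O1-S3 rises to a double bond. At the transition state the reacting atoms form a ring of five atoms.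

The forecaster pictured the lone pair on S3 attacking C8 in a single cyclic transition state. The forecaster thought the nitrophenyl ring should make that lone pair a weaker nucleophile. It expected a slightly raised barrier from that effect. The forecaster reasoned that a carbon-sulfur bond and a second sulfur-oxygen double bond should outweigh the loss of a sulfur-oxygen and a carbon-oxygen single bond. It expected the reaction to be clearly downhill.

To put numbers on this, the level is ωB97M-V/def2-TZVP//B3LYP-D3(BJ)/def2-SVP in the gas phase and the energies are given in electronic energy, unless something else is named; a barrier is counted from the reactant at its lowest located minimum. Electronic energy comes first, and here the calculation finds a barrier of 28.5 kcal/mol in electronic energy above the reactant at its lowest located minimum at ωB97M-V/def2-TZVP//B3LYP-D3(BJ)/def2-SVP in the gas phase. The blind forecast of 27.0 kcal/mol for the barrier in electronic energy above the reactant at its lowest located minimum at ωB97M-V/def2-TZVP//B3LYP-D3(BJ)/def2-SVP in the gas phase was 1.5 kcal/mol too low, which counts as a hit.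

With the zero-point term included, the calculation reports a barrier of 28.1 kcal/mol in electronic energy with zero-point energy above the reactant at its lowest located minimum at ωB97M-V/def2-TZVP//B3LYP-D3(BJ)/def2-SVP in the gas phase. Enthalpy brings a barrier of 27.3 kcal/mol in enthalpy above the reactant at its lowest located minimum at ωB97M-V/def2-TZVP//B3LYP-D3(BJ)/def2-SVP in the gas phase. Free energy with harmonic modes gives a barrier of 30.1 kcal/mol in free energy (harmonic, 1 atm) above the reactant at its lowest located minimum at ωB97M-V/def2-TZVP//B3LYP-D3(BJ)/def2-SVP in the gas phase. Treating the low modes after Grimme yields a barrier of 29.3 kcal/mol in free energy (low modes after Grimme, 1 atm) above the reactant at its lowest located minimum at ωB97M-V/def2-TZVP//B3LYP-D3(BJ)/def2-SVP in the gas phase. A standard state is the reference to which the free energy of each species is referred, and for dissolved species that reference is a concentration of unit molarity. At that reference, the harmonic free energy comes out as a barrier of 30.1 kcal/mol in free energy (harmonic, 1 M) above the reactant at its lowest located minimum at ωB97M-V/def2-TZVP//B3LYP-D3(BJ)/def2-SVP in the gas phase.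

The same geometries can be taken to other levels. Keeping the structures of the saddle point and of the minima on both sides as B3LYP-D3(BJ)/def2-SVP gave them, the barrier in electronic energy above the reactant at its lowest located minimum in the gas phase is 33.2 kcal/mol at B3LYP-D3(BJ)/def2-SVP, 30.0 kcal/mol at B3LYP-D3(BJ)/6-31G(d), 31.2 kcal/mol at M06-2X/def2-TZVP, 34.6 kcal/mol at ωB97X-D/def2-SVP and 28.5 kcal/mol at ωB97M-V/def2-TZVP.

Solvent comes last, and going from the gas phase to the SMD (solvation model based on density) continuum model of acetonitrile at B3LYP-D3(BJ)/def2-SVP, in electronic energy, lowers the barrier, counted from the reactant at its lowest located minimum, by 2.9 kcal/mol. For the other solvent, going from the gas phase to the SMD (solvation model based on density) continuum model of toluene at B3LYP-D3(BJ)/def2-SVP, in electronic energy, lowers the barrier, counted from the reactant at its lowest located minimum, by 1.3 kcal/mol.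

The path ends with a reaction energy in electronic energy between the minima at the two ends of the path at ωB97M-V/def2-TZVP//B3LYP-D3(BJ)/def2-SVP in the gas phase that comes to -13.8 kcal/mol. The blind forecast of -22.0 kcal/mol for the reaction energy in electronic energy between the separate, relaxed molecules of the two sides at ωB97M-V/def2-TZVP//B3LYP-D3(BJ)/def2-SVP in the gas phase was 8.2 kcal/mol too low.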